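`CC(C)(C)[C+]([CH:1]=[CH2:7])[CH:3]=[CH2:6]>>CC(C)(C)C1=[CH:3][CH2:6][CH2:7][CH+:1]1` and `COc1ccccc1[C+]([CH:1]=[CH2:7])[CH:3]=[CH2:6]>>COc1ccccc1C1=[CH:3][CH2:6][CH2:7][CH+:1]1`.

Read from left to right, both reactions drawn here are of one class: each is a 4 pi electrocyclic ring closure of a pentadienyl cation.

Same in both: a five-carbon chain running C6, C3, a central carbon, C1, C7, with the positive charge drawn on the central carbon. C6 and C7 are the methylene ends, and C3 and C1 each carry one hydrogen. The central carbon has no label and carries no hydrogen. The bond changes are also shared. C7-C6 forms between the two methylene ends, C7-C1 drops to a single bond, and C3-C6 drops to a single bond. The chain closes on itself into a five-membered ring, made of the central carbon, C3, C6, C7 and C1.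

The one changed group sits on the central carbon. In the tert-butyl member it is a tert-butyl group, joined through its quaternary carbon. In the 2-methoxyphenyl member it is a benzene ring joined directly, with a methoxy group on the ring carbon next to the point of attachment. The central carbon is neither end of the new bond. It is bonded to C1 and C3, with C3 between it and C6 and C1 between it and C7. Each product is a ring cation, drawn with a double bond from C3 to the group-bearing carbon and the positive charge on C1.

Every barrier below is an electronic energy in the gas phase; the energies at both levels rest on the geometries optimised at B3LYP-D3(BJ)/def2-SVP; at 1.0 kcal/mol or less a gap counts as too close to call; both members' barriers are counted from the reactant at its lowest located minimum.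

The tert-butyl member comes to a barrier of 7.8 kcal/mol at B3LYP-D3(BJ)/def2-SVP, the 2-methoxyphenyl member to one of 14.2 kcal/mol, a gap of 6.4 kcal/mol with the tert-butyl member as the lower.

The barriers at ωB97M-V/def2-TZVP are 6.7 kcal/mol for the tert-butyl member and 11.8 kcal/mol for the 2-methoxyphenyl member; between the two lies a gap of 5.1 kcal/mol, the tert-butyl member being the lower.

With the change of level the tert-butyl member's barrier moves by -1.1 kcal/mol and the 2-methoxyphenyl member's by -2.4 kcal/mol; the 2-methoxyphenyl member's barrier less the tert-butyl member's makes a gap of +6.4 kcal/mol before the change and of +5.1 kcal/mol after, a move of 1.3 kcal/mol.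

For the 44 pairs counted in this class, which 31 reactions make up, the median size of a barrier's move is 1.8 kcal/mol, that of a gap's move 1.3 kcal/mol; 1.9 kcal/mol or less holds for eight of ten gaps; the order that is called at B3LYP-D3(BJ)/def2-SVP, in 39 pairs, stands at ωB97M-V/def2-TZVP in 34, is turned round in none and is too close to call in 5; this pair is one of those counted.

Where a further pair of the class comes in, the gap at ωB97M-V/def2-TZVP is usually found within 1.9 kcal/mol of the gap at B3LYP-D3(BJ)/def2-SVP; the barriers themselves move somewhat further: 1.8 kcal/mol in the median against 1.3 kcal/mol, less than twice as far; none of these numbers says how accurate either level is.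

This pair's own move of the gap, 1.3 kcal/mol, lies within the 1.9 kcal/mol of eight in ten; the tert-butyl member has the lower barrier at B3LYP-D3(BJ)/def2-SVP and at ωB97M-V/def2-TZVP alike: the order holds.

How often such an estimate holds was counted on some computed cases of the class; for further cases it may hold less often.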